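How far along its path does the saddle point of this step lie, and where does that stand among the steps of its kind?

Let us begin at the reactant end of the path, before any bond has started to change, and read the structures slowly. The reaction as drawn is `C[BH-:4](C)[O+:7]=[CH:3]Cc1ccco1>>C[B:4](C)[O:7][CH2:3]Cc1ccco1`. As drawn, from left to right, this step is a hydride shift from boron to carbon in the Lewis adduct of a borane and a carbonyl compound.

Take the reactant atom by atom. The boron atom B4 carries four bonds: two to methyl groups, one to the hydrogen H4 and one to the oxygen O7. It also bears the formal negative charge. O7 is joined to B4 by a single bond and to C3 by a double bond, and it bears the formal positive charge. The two formal charges therefore stand on neighbouring atoms of one molecule. C3 is the carbonyl carbon. Besides O7 it carries one hydrogen of its own and a methylene group. That methylene group links C3 to a furan ring, a five-membered ring of four carbons and one oxygen, and it is attached at the ring carbon next to the ring oxygen. No atom of the furan ring is among the named atoms.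

Now compare the two ends. H4 is bonded to B4 in the reactant and to C3 in the product. So the new bond H4-C3 forms, and B4-H4 breaks. C3-O7 drops to a single bond. B4-O7 is drawn as a single bond on both sides of the reaction.

At the product end, B4 carries three bonds: two to its methyl groups and one to O7. O7 has two bonds, one to B4 and one to C3. C3 is now a methylene carbon, bearing the former H4, its own hydrogen, O7 and the methylene group that leads to the furan ring. The furan ring is drawn with the same atoms and bonds on both sides, and the product has no formal charges.

Energies are electronic, at B3LYP-D3(BJ)/def2-SVP in the gas phase, counted from the minimum at the reactant end of the path; how far a bond has come means the share made of its change in Wiberg bond order between the path's two ends. The step has a barrier of 10.4 kcal/mol and a reaction energy of -47.5 kcal/mol. The saddle point in numbers: H4-C3 1.92 Å (bond order 0.10) and B4-H4 1.25 Å (bond order 0.80). On the mean the two forming and breaking bonds have come 13% of their way at the saddle point; the 85 steps of its class computed alike show a median of 10%, eight of ten between 4% and 14%: this step lies at the upper edge of that span, within a point of its end. Up to a reaction energy of -37.5 kcal/mol, their median, these steps make up the more downhill half, with saddle points at a median of 12%; the other half at 10%: 2 points apart, the more downhill half the further along, but step by step the tie is weak (a correlation of -0.16 between reaction energy and progress; short of -0.50): in this class the two halves do not part clearly; this step is of the more downhill half. Its class beside two others computed alike, in the order of their median reaction energies; each gives that median and the median of how far the bonds have come at the saddle points: this step's own class, 85 steps: -37.5 kcal/mol, 10%; 118 steps of the kind a six-electron ring closure of a dienylketene to a cyclohexa-2,4-dienone: -28.6 kcal/mol, 27%; 181 steps of the kind a retro-Diels-Alder loss of an alkyne from a 7-oxanorbornadiene to a furan: +11.1 kcal/mol, 60%. A next step of this step's class has 6 points to allow for around the class's median: eight of ten or more of its steps keep within that.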